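`[CH:8]#[N+:3][NH-:5].CC(C)(C)[CH:2]=[C:4](C)C`

Notes to self on this one step. Two bonds have to be made, C8-C2 and N5-C4, and as drawn none has to break. C2-C4 drops to a single bond. C8-N3 is drawn triple on the left and double on the right. The reaction as drawn: `[CH:8]#[N+:3][NH-:5].CC(C)(C)[CH:2]=[C:4](C)C>>CC(C)(C)[C@@H:2]1[CH:8]=[N:3][NH:5][C:4]1(C)C`. As drawn, from left to right, this step is a 1,3-dipolar cycloaddition of a nitrile imine to an alkene.

Read the partners off the structures. `[CH:8]#[N+:3][NH-:5]` is a chain of three heavy atoms: C8 carries one hydrogen, N3 in the middle carries the formal plus charge, and N5 carries one hydrogen and the formal minus charge. `CC(C)(C)[CH:2]=[C:4](C)C` has its double bond between C2 and C4. C2 carries one hydrogen and a tert-butyl group, and C4 carries two methyl groups.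

In `CC(C)(C)[C@@H:2]1[CH:8]=[N:3][NH:5][C:4]1(C)C` the atoms C2, C8, N3, N5 and C4 make a ring of five. C8 is joined to C2, the carbon with the tert-butyl group, and N5 is joined to C4, the carbon with the two methyl groups. C8-N3 is the double bond of that ring, and N3-N5 is drawn single on both sides. C2 is drawn as a stereocentre there.

For the numbers: unless something else is named, an energy here is an electronic energy at B3LYP-D3(BJ)/def2-SVP in the gas phase and a barrier is counted from the complex of the two partners. Likewise, the charges are IAO charges and the bond orders are of Wiberg's kind, in the IAO basis.

Start with the distances C8-C2 and N5-C4. The point at 25% of the stretch of the path in which the bonds change has an electronic energy at B3LYP-D3(BJ)/def2-SVP in the gas phase of 11.9 kcal/mol above the complex of the two partners, with 2.27 Å for C8-C2 (bond order 0.25), 2.57 Å for N5-C4 (0.15).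

Where does the transition state lie? The transition state comes at 29% of the stretch of the path in which the bonds change.

How far have the forming bonds come at the transition state? At the transition state the two forming bonds stand, on average, at 24% of their change in bond order; under 40% counts as early and over 60% as late, so it is early; the per cent of the stretch measures something else, the place on the way.

How high is that saddle point? The climb comes out as a barrier of 12.1 kcal/mol above the complex of the two partners, in electronic energy at B3LYP-D3(BJ)/def2-SVP in the gas phase. Beside it stands a barrier of 14.1 kcal/mol above the complex of the two partners, in electronic energy at ωB97M-V/def2-TZVP//B3LYP-D3(BJ)/def2-SVP in the gas phase.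

The path runs in one stage.

Look again at C8-C2 and N5-C4. The point at 52% of the stretch of the path in which the bonds change has an electronic energy at B3LYP-D3(BJ)/def2-SVP in the gas phase of 3.6 kcal/mol above the complex of the two partners, with 1.89 Å for C8-C2 (bond order 0.68), 2.33 Å for N5-C4 (0.42).

At 52% of that stretch the path is not yet at its end: the energy there lies 56.3 kcal/mol above the minimum at the product end of the path. This step has a reaction energy that comes to -52.7 kcal/mol between the minima at the two ends of the path, in electronic energy at B3LYP-D3(BJ)/def2-SVP in the gas phase.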